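`Br[C:6]([CH:8]=[CH2:7])=[CH2:5].CC(=O)OC[CH:4]=[O:1]`

Let us start at the board with the carbonyl partner and with what hangs on it. All four aldehydes carry their varied group on C4, the carbonyl carbon, with O1 as the carbonyl oxygen. All four meet the same diene, `[CH2:7]=[CH:8][C:6](=[CH2:5])Br`, whose bromine sits on the inner carbon C6. The methylene end C5 hangs on C6, and the other methylene end C7 hangs on the inner carbon C8.

Here is one member as drawn: `Br[C:6]([CH:8]=[CH2:7])=[CH2:5].CC(=O)OC[CH:4]=[O:1]>>CC(=O)OC[C@@H:4]1[CH2:5][C:6](Br)=[CH:8][CH2:7][O:1]1`. Two new bonds close the ring: C5-C4 forms and C7-O1 forms. The ring that results has six atoms: O1, C4, C5, C6, C8 and C7. Along the way C4-O1 drops to a single bond, C5-C6 drops to a single bond, C8-C7 drops to a single bond, and C6-C8 rises to a double bond. The bromine stays on C6, which ends as a ring carbon with its double bond to C8. O1 ends as the ring oxygen between C4 and C7, and C4 ends as a ring carbon holding one hydrogen and the varied group.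

What changes from member to member is that one group, and it stands directly on the reacting atom C4, outside the ring that forms. The acetoxymethyl member, `CC(=O)OC[CH:4]=[O:1]`, has a methylene carbon on C4, and that carbon holds the ester oxygen. The 1,3-dioxolan-2-yl member, `[O:1]=[CH:4]C1OCCO1`, has a ring carbon on C4 that holds the two oxygens of a five-membered ring. The difluoromethyl member, `[O:1]=[CH:4]C(F)F`, has a carbon on C4 that holds two fluorines. The oxazol-2-yl member, `[O:1]=[CH:4]c1ncco1`, also has a ring carbon on C4, but this one is unsaturated, and it holds the ring oxygen and the ring nitrogen.

We can group them by the atom bonded to C4: three members put a saturated carbon there, and the oxazol-2-yl member puts an unsaturated ring carbon there. One bond out from that atom, the difluoromethyl and 1,3-dioxolan-2-yl members pair up, each with two like heteroatoms. The acetoxymethyl member has a single oxygen at that place, and the oxazol-2-yl member has one oxygen and one nitrogen.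

We have a blind forecast to set against this, made from the structures alone. The forecaster reasoned that the barrier would depend mainly on how electron-poor the carbonyl is. It argued that a group lowering the empty orbital of the carbon-oxygen double bond should lower the barrier. The forecaster expected that the oxazol-2-yl group would give the lowest barrier, since its conjugation with the carbonyl should stabilise that empty orbital strongly. The forecaster reasoned that the difluoromethyl group would come next, with its two fluorines pulling hard through the bonds. The forecaster judged that the acetoxymethyl group should pull less strongly, and that it would take third place. The forecaster reasoned that the lone pairs of the two oxygens in the 1,3-dioxolan-2-yl group would partly offset their inductive pull (a mistake, since a saturated carbon keeps those lone pairs out of conjugation with the carbonyl), and that this member would have the highest barrier.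

Before we write any energy on the board, we fix the convention: unless the sentence names something else, read every energy as electronic energy at ωB97M-V/def2-TZVP on geometries from B3LYP-D3(BJ)/def2-SVP in the gas phase and every barrier as measured from the separated molecules. Each member's transition state is the exo one; the endo paths are not compared here. The blind forecast that the barriers would rise in the order the oxazol-2-yl member, the difluoromethyl member, the acetoxymethyl member and the 1,3-dioxolan-2-yl member does not hold: in rising order of the barrier in electronic energy above the separated molecules at ωB97M-V/def2-TZVP//B3LYP-D3(BJ)/def2-SVP in the gas phase: the 1,3-dioxolan-2-yl member, 18.8 kcal/mol, and the difluoromethyl member, 19.0 kcal/mol, about the same; the oxazol-2-yl member, 23.6 kcal/mol, and the acetoxymethyl member, 24.6 kcal/mol, about the same. As one figure, the series spans a range of 5.8 kcal/mol between the lowest and the highest value of the barrier in electronic energy above the separated molecules at ωB97M-V/def2-TZVP//B3LYP-D3(BJ)/def2-SVP in the gas phase in the series.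

Let us look at the other side of the reaction, at the products. We start with a reaction energy for the acetoxymethyl member of -29.3 kcal/mol in electronic energy between the separate, relaxed molecules of the two sides at ωB97M-V/def2-TZVP//B3LYP-D3(BJ)/def2-SVP in the gas phase. Beside it we write a reaction energy for the 1,3-dioxolan-2-yl member of -33.7 kcal/mol in electronic energy between the separate, relaxed molecules of the two sides at ωB97M-V/def2-TZVP//B3LYP-D3(BJ)/def2-SVP in the gas phase. Then comes a reaction energy for the difluoromethyl member of -34.7 kcal/mol in electronic energy between the separate, relaxed molecules of the two sides at ωB97M-V/def2-TZVP//B3LYP-D3(BJ)/def2-SVP in the gas phase. The calculation completes the column with a reaction energy for the oxazol-2-yl member of -29.3 kcal/mol in electronic energy between the separate, relaxed molecules of the two sides at ωB97M-V/def2-TZVP//B3LYP-D3(BJ)/def2-SVP in the gas phase. Does the reaction energy go along with the barrier here?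

Among the four members, in every pair that differs in both, the lower barrier in electronic energy above the separated molecules at ωB97M-V/def2-TZVP//B3LYP-D3(BJ)/def2-SVP in the gas phase goes with the lower reaction energy between the separate, relaxed molecules of the two sides.

Now we turn to the saddle points themselves. For those we need a second convention: bond orders are Wiberg bond orders in the IAO basis and charges are IAO charges, at B3LYP-D3(BJ)/def2-SVP. Take the carbonyl carbon: in rising order of the charge on C4 at the transition state: the 1,3-dioxolan-2-yl member, 0.13 e, and the difluoromethyl member, 0.13 e, and the oxazol-2-yl member, 0.13 e, about the same; the acetoxymethyl member, 0.16 e. Over on the carbonyl oxygen, in rising order of the charge on O1 at the transition state: the 1,3-dioxolan-2-yl member, -0.45 e, and the acetoxymethyl member, -0.44 e, and the difluoromethyl member, -0.44 e, about the same; the oxazol-2-yl member, -0.39 e. On the diene side we write down C5 with a charge of -0.31 e at the transition state of the acetoxymethyl member and C7 with a charge of -0.12 e. Beside them go C5 with a charge of -0.31 e at the transition state of the oxazol-2-yl member and C7 with a charge of -0.11 e.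

How far along the path does each saddle point stand? The transition state of the acetoxymethyl member is central, and the transition state of the 1,3-dioxolan-2-yl member is early. The transition state of the difluoromethyl member is early, and the transition state of the oxazol-2-yl member is central.

Now the two forming bonds at each saddle point. We put up 2.08 Å for C5-C4 and 2.05 Å for C7-O1 at the transition state of the acetoxymethyl member, next to 2.05 Å for C5-C4 and 2.08 Å for C7-O1 at the transition state of the 1,3-dioxolan-2-yl member. Then we add 2.05 Å for C5-C4 and 2.10 Å for C7-O1 at the transition state of the difluoromethyl member, next to 2.19 Å for C5-C4 and 1.93 Å for C7-O1 at the transition state of the oxazol-2-yl member. At the transition state of the oxazol-2-yl member, C7-O1 and C5-C4 are about equally far along. And the C7-O1 distance at the transition state, does it go along with the barrier?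

Among the four members, in every pair that differs in both, the lower barrier in electronic energy above the separated molecules at ωB97M-V/def2-TZVP//B3LYP-D3(BJ)/def2-SVP in the gas phase goes with the longer C7-O1 distance at the transition state; in one further pair the barrier differs though that distance does not.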